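In this case the forecaster could see the structures, the bonds that change, the level and the medium; it could see no number of the calculation. The step under discussion is `CC(=O)[N-:5]/[N+:9](C)=[N:6]/C.CO[C:8](C)=[CH2:2]>>CO[C@:8]1(C)[N:6](C)[N:9](C)[N:5](C(C)=O)[CH2:2]1`. The step drawn here, read from left to right, is a 1,3-dipolar cycloaddition of an azimine to an alkene. Partner A is `C/[N:6]=[N+:9](\C)[N-:5]C(C)=O`, which bears N5, N6 and N9, and partner B is `[CH2:2]=[C:8](C)OC`, which bears C2 and C8.

The drawn structures settle several matters. In partner A, N9 is the middle nitrogen of the chain and carries a methyl group and the formal positive charge. N5 carries the acetyl group and the formal negative charge, while N6 carries a methyl group and is double-bonded to N9. In partner B, C8 carries a methoxy group and a methyl group, and C2 is the methylene end of the double bond. Two bonds form, N6-C8 and N5-C2. C8-C2 drops to a single bond, and N6-N9 drops to a single bond. The product, `CO[C@@]1(C)CN(C(C)=O)N(C)N1C`, holds a five-membered ring of three nitrogens and two carbons.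

The forecaster reasoned that the oxygen lone pair of partner B should push density toward C2. It reasoned that the charge on N5 would spread into the adjacent carbonyl, and took this to make N5 the more electrophilic end of the dipole, a premise that is probably mistaken, as that end is more likely N6. On that premise, the forecaster expected donation from C2 toward N5 to be the main interaction. It expected N5-C2 to be the tighter bond at the transition state; it expected N6-C8 to stay longer, partly on account of the methyl and methoxy groups on C8. The forecaster pictured a transition state around the middle of the path, with one bond substantially formed and the other still open. The forecaster reasoned that a reactive dipole should help the step, while the lost translational and rotational freedom should cost free energy. From that balance the forecaster inferred one figure for the barrier.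

The calculation locates a saddle point with a single imaginary frequency of 366i cm-1, and along the path the bonds change in one stage. Its geometry has N6-C8 at 2.15 Å at the transition state. The forecast of 2.40 Å for N6-C8 was 0.25 Å too long. The same structure has N5-C2 at 2.08 Å. The forecast of 2.10 Å for N5-C2 was 0.02 Å too long, which counts as a hit.

How far the bonds have come is a separate question from their lengths. Bond orders are Wiberg bond orders in the IAO basis and charges are IAO charges, at B3LYP-D3(BJ)/def2-SVP. The transition state has N6-C8 with a bond order of 0.36 at the transition state and N5-C2 with a bond order of 0.39. The two forming bonds have made 38% of their change in bond order on average. The blind forecast that the transition state would be central does not hold: the saddle point is early. At the transition state, N5-C2 and N6-C8 are about equally far along. Of the bonds present in the reactants, the transition state shows N6-N9 with a bond order of 1.28 at the transition state and C8-C2 with a bond order of 1.38.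

Electron flow between the two molecules can be read from the charges: partner B has given up 0.11 e of charge at the transition state. On the frontier orbitals, the gap from the HOMO of partner A to the LUMO of partner B at B3LYP-D3(BJ)/def2-SVP, 7.4 eV, is larger than the gap from the HOMO of partner B to the LUMO of partner A at B3LYP-D3(BJ)/def2-SVP, 4.1 eV.

Energies remain. Unless something else is named, an energy here is a free energy (low modes after Grimme, 1 atm) at ωB97M-V/def2-TZVP on geometries from B3LYP-D3(BJ)/def2-SVP in the gas phase, and a barrier is counted from the separated molecules. For the overall step the calculation has a reaction energy of -25.0 kcal/mol in free energy (low modes after Grimme, 1 atm) between the separate, relaxed molecules of the two sides at ωB97M-V/def2-TZVP//B3LYP-D3(BJ)/def2-SVP in the gas phase. The path to that product passes over a barrier in free energy (low modes after Grimme, 1 atm) above the separated molecules at ωB97M-V/def2-TZVP//B3LYP-D3(BJ)/def2-SVP in the gas phase that comes to 34.0 kcal/mol. The blind forecast of 24.0 kcal/mol for the barrier in free energy (low modes after Grimme, 1 atm) above the separated molecules at ωB97M-V/def2-TZVP//B3LYP-D3(BJ)/def2-SVP in the gas phase was 10.0 kcal/mol too low.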